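`N#Cc1ccc([C:9]#[N+:3][N-:7][C:5](c2ccccc2)=[O:4])cc1`

Start with the reacting atoms: C9 carries a phenyl ring with a cyano group para to it, and C5 carries an unsubstituted phenyl ring. The step as drawn: `N#Cc1ccc([C:9]#[N+:3][N-:7][C:5](c2ccccc2)=[O:4])cc1>>N#Cc1ccc(-[c:9]2[n:3][n:7][c:5](-c3ccccc3)[o:4]2)cc1`. As drawn, from left to right, this step is a ring closure of an N-acyl nitrile imine to a 1,3,4-oxadiazole. The reactant is an open chain of five heavy atoms, running C9, N3, N7, C5, O4. C9 is the terminal carbon of a triple bond to N3. N3 carries a formal positive charge, and its neighbour N7 carries a formal negative charge. N7 is bonded to C5, the carbonyl carbon of a benzoyl group, and O4 is the carbonyl oxygen. None of the five atoms bears a hydrogen. The product is a neutral five-membered ring built from those same five atoms, with no formal charges drawn anywhere. One new bond forms: C9-O4 closes the ring, joining the two ends of the chain. In a Kekulé drawing of the product, C5-O4 drops to a single bond and N7-C5 gains double-bond character. In that same drawing, C9-N3 is a double bond where the reactant has a triple bond. As its zero a barrier has the reactant at its lowest located minimum; one level serves throughout, B3LYP-D3(BJ)/def2-SVP, and the energies are electronic; every structure stays as optimised in the gas phase; a solvent model changes the energy alone. In the gas phase this step's barrier is 6.2 kcal/mol; in a conductor-like polarizable continuum model of toluene it is 7.1 kcal/mol; that makes a shift of +0.9 kcal/mol. Looking at all 134 counted steps of this class, the shifts centre on a median of +0.8 kcal/mol, with eight of ten inside +0.3 kcal/mol to +1.0 kcal/mol; this step is one of the counted; it lies within that span. As for a further step of this class, its barrier in the gas phase plus 0.8 kcal/mol stands for the one in the conductor-like model of toluene, plus or minus 0.5 kcal/mol, the span's greatest distance from the median; the margin takes up the spread of the shift: how near a continuum model comes to a real solvent is another matter; with 0.5 kcal/mol of margin on 0.8 kcal/mol, eight cases of ten share the sign of the shift, while its size runs from +0.3 kcal/mol to +1.0 kcal/mol. With this step's own numbers the rule reads 6.2 kcal/mol plus 0.8 kcal/mol, or 7.0 kcal/mol, and the calculation in the conductor-like model of toluene has 7.1 kcal/mol, and that leaves 0.1 kcal/mol, inside the margin; the barrier in the gas phase, left as it is, lies 0.9 kcal/mol from the value computed in the conductor-like model of toluene.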